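`CC(=O)[N-:4]/[N+:3](C)=[N:6]/C(F)(F)F.Cl[C:5]#[CH:7]>>CC(=O)[N:4]1[N:3](C)[N:6](C(F)(F)F)[CH:7]=[C:5]1Cl`

`CC(=O)[N-:4]/[N+:3](C)=[N:6]/C(F)(F)F.CS[C:5]#[CH:7]>>CS[C:5]1=[CH:7][N:6](C(F)(F)F)[N:3](C)[N:4]1C(C)=O`

Taken from left to right as drawn, the one reaction is a 1,3-dipolar cycloaddition of an azimine to an alkyne and so is the other.

Same in both: the left-hand side has the azimine `CC(=O)[N-:4]/[N+:3](C)=[N:6]/C(F)(F)F`, a chain of three nitrogens, N4, N3 and N6. N4 carries the acetyl group and the formal negative charge, N3 the methyl group and the formal positive charge, N6 the trifluoromethyl group, and N3 and N6 are drawn with a double bond. With it stands a terminal alkyne, with hydrogen on C7 and the triple bond C7-C5. In the chloro member that alkyne is `C#CCl`, in the methylthio member `C#CSC`.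

The right-hand side is one neutral molecule each: `CC(=O)[N:4]1[C:5](Cl)=[CH:7][N:6](C(F)(F)F)[N:3]1C` for the chloro member, `CS[C:5]1=[CH:7][N:6](C(F)(F)F)[N:3](C)[N:4]1C(C)=O` for the methylthio member. Each has a ring of five atoms, N4, N3, N6, C7 and C5, and no formal charges. Two bonds form, the same two in both: N6-C7 and N4-C5. Nothing is gone outright: every pair bonded on the left-hand side is still bonded on the right-hand side. N6-N3 drops to a single bond, and C7-C5, triple on the left-hand side, is a double bond on the right-hand side.

The one group changed is the group on C5: a chlorine atom in the chloro member, a methylthio group, bonded through sulfur, in the methylthio member. It sits directly on an atom whose bonds change, on both sides of the arrow. On the left-hand side C5 is the alkyne carbon bonded to C7; on the right-hand side it is the ring carbon between N4 and C7.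

Right-hand side less left-hand side, taken between the separate, relaxed molecules of the two sides: that is either member's reaction energy; the same structures, optimised at B3LYP-D3(BJ)/def2-SVP, are used for both kinds of energy, and the harmonic frequencies come from that level; reaction energies are ranked with their signs, the more negative being the lower, and not ranked at 1.0 kcal/mol or less apart; only the kind of energy changes; level and medium stay B3LYP-D3(BJ)/def2-SVP and the gas phase; the conditions behind a free energy are an ideal gas at 1 atm for each molecule, and 298.15 K; where two molecules become one, the free motion of two is traded for vibration in one, and the entropy so lost puts the reaction energy in free energy above the electronic one.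

The reaction energies in electronic energy are -65.5 kcal/mol (the chloro member) and -67.2 kcal/mol (the methylthio member): the methylthio member is lower in reaction energy by 1.7 kcal/mol.

The chloro member's reaction energy in free energy amounts to -49.3 kcal/mol, the methylthio member's to -48.4 kcal/mol: a difference of 0.9 kcal/mol, too close to call.

The difference, the methylthio member's reaction energy less the chloro member's, is what a formal exchange would cost or give: the methylthio member's reaction forwards together with the chloro member's backwards.

Between electronic energy and free energy the shifts in reaction energy are +16.2 kcal/mol for the chloro member, +18.8 kcal/mol for the methylthio member; with its sign, the difference is -1.7 kcal/mol before and +0.9 kcal/mol after the change, 2.6 kcal/mol apart.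

From 377 reactions of this class 570 pairs were formed and counted: a reaction energy shifts by 17.1 kcal/mol in the median, a difference by 0.7 kcal/mol (sizes only); eight in ten differences change by 1.3 kcal/mol at most; for the 447 pairs that can be ranked in electronic energy, the ranking in free energy is the same in 418, reversed in 1 and too close to call in 28; this pair was itself counted.

If the pair is a new one of this class, the difference in free energy can be put equal to the one in electronic energy, a rule that is off by 1.3 kcal/mol or less eight times out of ten; of the 447 ranked pairs the ranking survives in 418; single reaction energies are shifted at least twice as much, 17.1 kcal/mol against 0.7 kcal/mol in the median; the accuracy of the harmonic treatment is not what these counts test.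

In this pair the difference changes by 2.6 kcal/mol, outside the rule's 1.3 kcal/mol; in electronic energy the lower reaction energy belongs to the methylthio member; in free energy the call is too close.

How often such an estimate holds was counted on some computed cases of the class; for further cases it may hold less often.

With the geometries unchanged, a better level, ωB97M-V/def2-TZVP, gives electronic reaction energies of -64.3 kcal/mol for the chloro member and -65.1 kcal/mol for the methylthio member.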